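Notes to self on `[H]/[N:2]=[CH:6]\N.C[CH:9]([NH2:5])[CH:7](C)C>>[H]/[N:5]=[CH:9]\C.C[CH:7](C)[CH:6](N)[NH2:2]`. Read the groups off the drawing before anything else. In `[H]/[N:2]=[CH:6]\N`, C6 is doubly bonded to N2 and carries an amino group and one hydrogen. In `C[CH:9]([NH2:5])[CH:7](C)C`, C9 carries a methyl group, the amino nitrogen N5 and C7. C7 itself carries two methyl groups, so it is the middle carbon of an isopropyl group. H5 sits on N5.

Bookkeeping between reactants and products: C6-C7 forms and N2-H5 forms, while C7-C9 breaks and H5-N5 breaks. C9-N5 rises to a double bond, giving `[H]/N=C\C`. C6-N2 drops to a single bond, giving `C[CH:7](C)[CH:6](N)[NH2:2]`, where C6 bears two nitrogens and the isopropyl group. The reacting atoms make a ring of six at the transition state.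

What would one expect without numbers? The forecaster reasoned that breaking a carbon-carbon single bond in a neutral closed-shell step is intrinsically costly. It reasoned that a migrating alkyl carbon overlaps poorly when it has to reach to the other side of such a ring. The forecaster thought the two methyl groups on the migrating carbon and the nitrogen of the developing imine would help somewhat. It also judged that the same kinds of bonds stand on both sides, so that the barrier should be set by the intrinsic cost of the alkyl transfer. For the geometry, the forecaster argued that moving a hydrogen between two nitrogens is easy and that the lone pair on the imine nitrogen should accept it readily. It therefore expected the new bond to hydrogen to be near a stretched bonding distance, with the new carbon-carbon contact expected to be long and less far along.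

Bond orders (Wiberg, IAO basis) and IAO charges are ours, at B3LYP-D3(BJ)/def2-SVP on the geometries of the RGD1 data set. The saddle point and the energies are that set's own: electronic energies at B3LYP-D3/TZVP in the gas phase, each side as the set optimised it, each molecule on its own. The set assigned the saddle point to this reaction with a trained classifier, and it reports no path followed from it at a DFT level.

The optimised saddle point has lengths of 2.67 Å for C6-C7 and 1.10 Å for N2-H5 and 2.60 Å for C7-C9 and 1.55 Å for H5-N5 at the transition state. For the carbon-carbon contact, the forecast of 2.25 Å for C6-C7 came out 0.42 Å too short. The forecast of 1.30 Å for N2-H5 came out 0.20 Å too long. How far has each forming bond come in bond order? C6-C7 stands at 24% of its change in bond order, and N2-H5 stands at 70% of its change in bond order. On these two bonds side by side: the blind forecast that N2-H5 would be further along than C6-C7 at the transition state holds: N2-H5 is further along than C6-C7 at the transition state. The breaking bonds next: C7-C9 stands at 71% of its change in bond order at the transition state, and H5-N5 stands at 73% of its change in bond order. Averaged over the ring, the four forming and breaking bonds have made 59% of their change in bond order on average, and this is a central transition state.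

Now the energies. The calculation gives a 71.4 kcal/mol barrier above the separate reactants. Regarding that height, the blind forecast of 44.0 kcal/mol for the barrier came out 27.4 kcal/mol too low. Comparing the two sides yields a reaction energy that comes to 7.9 kcal/mol. The way back has a reverse barrier of 63.5 kcal/mol above the separate products.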